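`CC(=O)N(C)[C:7](=[CH2:1])[CH2:2][N+:9](C)(C)[O-:8]`

Which bonds have to be made and broken among C1, C2, O8 and N9 in `CC(=O)N(C)[C:7](=[CH2:1])[CH2:2][N+:9](C)(C)[O-:8]>>CC(=O)N(C)[C:7]([CH2:1][O:8][N:9](C)C)=[CH2:2]`?

The step drawn here, read from left to right, is a [2,3]-Meisenheimer rearrangement of an allylic amine oxide.

The new bond is C1-O8, between the oxygen of the amine oxide and the terminal methylene carbon of the double bond on the reactant side. C2-N9 is lost: this is the bond that ties the positively charged nitrogen to the allylic methylene carbon.

What becomes of the double bond between C1 and C7? C1-C7 drops to a single bond, and C7-C2 rises to a double bond. C2 is the terminal methylene end of the product.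

What is each molecule? The reactant, `[CH2:1]=[C:7]([CH2:2][N+:9](C)(C)[O-:8])N(C)C(C)=O`, is a tertiary amine oxide, one molecule with two formal charges of opposite sign: plus on N9, minus on O8. The product, `[CH2:2]=[C:7]([CH2:1][O:8][N:9](C)C)N(C)C(C)=O`, is an alkoxyamine with no formal charge, and O8 stands between C1 and N9.

What sits at the reacting atoms? N9 bears two methyl groups. C7, the middle carbon of the three-carbon unit, bears an amide nitrogen, which itself carries a methyl group and an acetyl group. C1 and C2 are unsubstituted methylene carbons.

The class is one in which one molecule becomes another; the geometries, the harmonic frequencies and the energies all come from one level, B3LYP-D3(BJ)/def2-SVP in the gas phase; for both reaction energies the reactant side's energy is taken off the product side's: a difference between the reactant and the product, each at its lowest located minimum. The electronic reaction energy of this step, -13.4 kcal/mol, becomes -14.3 kcal/mol with zero-point energy: the correction amounts to -0.9 kcal/mol. The correction is a change in zero-point energy, the energy that every vibration keeps even at absolute zero: no molecule is gained or lost here, so the correction reflects stiffer or softer vibrations, not more or fewer of them.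

Over 17,607 computed steps of every class in which one molecule becomes another (up to 26 non-hydrogen atoms), the corrections have 0.0 kcal/mol as their median, and four in five of them lie from -0.9 kcal/mol to +1.9 kcal/mol; where no class is known, the rule by the count of molecules adds nothing to the electronic reaction energy; keep a margin of 1.9 kcal/mol.

Within the class, over 91 counted steps, the correction has its median at -0.6 kcal/mol; -1.0 kcal/mol to -0.1 kcal/mol holds four of five; the step told here stands inside that range. On a further step of the class the estimate of the reaction energy with zero-point energy is its electronic reaction energy less 0.6 kcal/mol, with a margin of 0.5 kcal/mol, and at least four in five of the counted corrections lie that near the median; such a margin covers the correction alone and says nothing of how accurate either reaction energy is; 0.5 kcal/mol on a median correction of 0.6 kcal/mol: more than half: what the class adds for a further step is the direction of the correction more than a number.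

On this step the rule by the count of molecules adds nothing: -13.4 kcal/mol against -14.3 kcal/mol computed, 0.9 kcal/mol apart, inside the count's margin of 1.9 kcal/mol. With the class's median instead, -13.4 kcal/mol less 0.6 kcal/mol makes -14.0 kcal/mol, 0.3 kcal/mol away from the computed -14.3 kcal/mol, inside the class's margin of 0.5 kcal/mol; on this step the class's rule is the closer of the two.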